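`C[C:9]1(C)[O:4][CH:2]=[C:6]1C#N`

I start with the groups on the reacting atoms. C9 carries two methyl groups and is bonded to O4 and C6. C6 carries the cyano group and is double-bonded to C2. C2 carries one hydrogen and is bonded to O4. The reactant holds one four-membered ring, made of one oxygen and three carbons. The step as drawn is `C[C:9]1(C)[O:4][CH:2]=[C:6]1C#N>>C[C:9](C)=[C:6](C#N)[CH:2]=[O:4]`.

As drawn, from left to right, this step is a four-electron ring opening of a 2H-oxete.

Now I read off the changes, one bond at a time. O4-C9 breaks. O4-C2 rises to a double bond. C6-C9 rises to a double bond. C2-C6 drops to a single bond. The cyano group stays on C6. The two methyl groups stay on C9. The product is an open chain, and the ring is gone.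

That settles the bonds. The energies are still open. How high is the climb to the saddle point? Does one saddle point carry one figure, or several? And where does the path end?

I need a convention for the energies. Unless something else is named, an energy here is an electronic energy at ωB97M-V/def2-TZVP on geometries from B3LYP-D3(BJ)/def2-SVP in the gas phase, and a barrier is counted from the reactant at its lowest located minimum. For the opening of this ring, the calculation arrives at a barrier of 25.3 kcal/mol in electronic energy above the reactant at its lowest located minimum at ωB97M-V/def2-TZVP//B3LYP-D3(BJ)/def2-SVP in the gas phase.

I take that as my reference and move on to the same three structures under other methods. Keeping the structures of the saddle point and of the minima on both sides as B3LYP-D3(BJ)/def2-SVP gave them, the barrier in electronic energy above the reactant at its lowest located minimum in the gas phase is 22.4 kcal/mol at B3LYP-D3(BJ)/def2-SVP, 27.8 kcal/mol at M06-2X/6-311+G(d,p), 24.7 kcal/mol at PBE0-D3(BJ)/def2-TZVP and 25.3 kcal/mol at ωB97M-V/def2-TZVP.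

Next I measure two of these against the method that produced the geometries. I take the first gap now. Set against B3LYP-D3(BJ)/def2-SVP, M06-2X/6-311+G(d,p)//B3LYP-D3(BJ)/def2-SVP raises the barrier, counted from the reactant at its lowest located minimum, by 5.4 kcal/mol, both in electronic energy in the gas phase. I take the second gap too. Set against B3LYP-D3(BJ)/def2-SVP, PBE0-D3(BJ)/def2-TZVP//B3LYP-D3(BJ)/def2-SVP raises the barrier, counted from the reactant at its lowest located minimum, by 2.3 kcal/mol, both in electronic energy in the gas phase.

That leaves the far end of the path, the open-chain product. The geometry method gives a reaction energy of -21.9 kcal/mol in electronic energy between the minima at the two ends of the path at B3LYP-D3(BJ)/def2-SVP in the gas phase. My reference method gives a reaction energy of -18.7 kcal/mol in electronic energy between the minima at the two ends of the path at ωB97M-V/def2-TZVP//B3LYP-D3(BJ)/def2-SVP in the gas phase.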